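`c1[cH:11][c:5]([c:4](cc1)-[c:6]1[cH:10]cccc1)-[c:8]1[c:3]([CH:12]=O)ccc[cH:1]1`

A: Which groups sit beside C8-C5 in this molecule? `c1[cH:11][c:5]([c:4](cc1)-[c:6]1[cH:10]cccc1)-[c:8]1[c:3]([CH:12]=O)ccc[cH:1]1`

B: Around C8-C5, C1 bears a hydrogen, C3 bears an acyl carbon, C11 bears a hydrogen and C4 bears an aryl ring. What happens here is the passage of two joined aromatic rings through one plane. Going through the plane brings C3 past C11 and C1 past C4. Only this passage was computed, not the one that brings C3 past C4.

A: What stands behind the figures?

B: The origin of both geometries and energies is OrbMol v2, a neural network potential.

A: Give the forecast first.

B: Working from the drawing alone, the forecaster saw one large group on each ring, the formyl at C3 and the phenyl at C4, with only hydrogens at C1 and C11. This passage looked like the easier of the two, as the large groups never met, yet the forecaster reckoned that two hard contacts at once, C12 against H11 and C6 against H1, put the barrier well above that of a singly substituted biaryl. The forecaster pictured the phenyl turning almost perpendicular to its parent ring to present its thin face to H1, the formyl tilting out of its ring plane at some cost in conjugation, the central bond stretching, the outer bonds splaying and the rings buckling. Conjugation across the central bond seemed to offer little return in the flat form. The forecaster therefore placed the barrier near that of a biaryl with a methyl group on each ring, perhaps a little under it, as flat groups can tilt. For the start, the forecaster pictured the rings well twisted but short of perpendicular, held there by attraction between the phenyl face and the neighbouring ring and by residual conjugation.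

A: How far up does the path climb?

B: The scale is gas-phase electronic energy, from the first minimum, where nothing else is named. The path takes a climb of 17.6 kcal/mol in electronic energy to the saddle point, and it gives 18.9 kcal/mol as the free energy of activation at 298 K (low modes treated after Grimme). The barrier belongs to one starting conformer. The guess of 16.5 kcal/mol for the barrier in electronic energy turned out 1.1 kcal/mol too low.

A: How do the two ends compare?

B: The end minus the start comes to 0.0 kcal/mol in electronic energy, and the two count as level. In free energy at 298 K, end minus start is 0.2 kcal/mol.

A: What does the geometry look like along the way?

B: At the transition state the angle between the two ring planes comes to 7°; it is about 65° before the turn and about 60° after the turn. For the twist at the start the guess came to 66°, about 1° too wide. The torsion angle C3-C8-C5-C4 is 172° in the transition structure. On the edge where C3 faces C11, the closest contact at the saddle point is H12···H11 at 1.96 Å. Where C1 passes C4, the nearest approach is H1···C6 at 2.19 Å. The angle C1-C8-C5 reads 121° in the transition state, against 119° before the turn and 119° after the turn. C8-C5 goes from 1.49 Å before the turn to 1.51 Å at the transition state and to 1.49 Å after the turn.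

A: Do the side groups move?

B: A turn about C12-C3 comes with the motion. The group joined through C4-C6 turns as well.

A: What reference do those energies follow?

B: The potential mimics ωB97M-V with def2-TZVPD.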